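Which bonds have to be made and broken in `C1CC1[C:8]([CH:7]=[C:1]=[O:2])=[O:5].C1C[C:3](=[O:9])C1>>C1C[C:3]2(C1)[O:5][C:8](C1CC1)=[CH:7][C:1](=[O:2])[O:9]2`?

As drawn, from left to right, this step is a [4+2] cycloaddition of an alpha-oxoketene with a carbonyl compound to a 1,3-dioxin-4-one.

Two bonds form, O5-C3 and C1-O9, and no bond breaks outright. What is gone is double-bond character: C3-O9 drops to a single bond, O5-C8 drops to a single bond and C7-C1 drops to a single bond, while C8-C7 rises to a double bond. On the left stand two molecules. In the alpha-oxoketene, O2 is doubly bonded to C1 and C1 is doubly bonded to C7. C7 bears one hydrogen and is joined to the ketone carbon C8, whose oxygen is O5 and whose other substituent is a cyclopropyl group. The partner is cyclobutanone, a ketone in a four-membered ring. Its carbonyl carbon C3 stands between two ring methylene groups, and O9 is its oxygen. On the right stands one molecule, with a six-membered ring that holds two oxygens and a carbon-carbon double bond. C3 is the atom that this new ring shares with the cyclobutane ring, and it carries O5 and O9. C1 in the product is a carbonyl carbon bearing O2, O9 and C7.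

The two levels differ in how the energy is computed, not in the structures: the geometries are those of B3LYP-D3(BJ)/def2-SVP; all energies are electronic energies in the gas phase; reaction energies are differences between the separate, relaxed molecules of the two sides. This step's reaction energy reads -30.1 kcal/mol at M06-2X/def2-TZVP and -28.3 kcal/mol at ωB97M-V/def2-TZVP: a shift of +1.8 kcal/mol. Among the 473 steps counted for this class, the median shift is +1.9 kcal/mol, with eight of ten between +1.2 kcal/mol and +2.5 kcal/mol; this step is among those counted and lies inside that span. For a further step in this class, add 1.9 kcal/mol to its reaction energy at M06-2X/def2-TZVP to estimate the one at ωB97M-V/def2-TZVP; 0.7 kcal/mol is the margin, as far as that span reaches from the median; the margin is on the shift between the two levels alone, not on how accurate either level is. Worked on this step, -30.1 kcal/mol plus 1.9 kcal/mol makes -28.2 kcal/mol, against -28.3 kcal/mol at ωB97M-V/def2-TZVP, a gap of 0.1 kcal/mol, inside the margin.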